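The groups on and next to the reacting atoms can be read from the reaction as drawn, `C[C:4](=[O:5])[C:8](N)=[C:2](C)C>>C[C:4]1=[C:8](N)[C:2](C)(C)[O:5]1`. A class here gathers steps in which the same bonds change; in this step a carbon-oxygen bond forms, a carbon-carbon single bond becomes a double bond, a carbon-carbon double bond becomes a single bond and a carbon-oxygen double bond becomes a single bond; its fellow members are steps that start from one molecule, from a public data set, recomputed here. Of a structure only the changing bonds, and which of them have an atom in common, decide on membership; 9 non-hydrogen atoms is the largest member's size. The reactant is an open-chain unsaturated ketone that holds no ring. C4 is its carbonyl carbon: it is double-bonded to O5, bears a methyl group and is joined by a single bond to C8. C8 carries a primary amino group and is double-bonded to C2. C2, the other alkene carbon, bears two methyl groups and no hydrogen. O5 has C4 as its only neighbour, and the drawn chain O5, C4, C8, C2 places two carbons between O5 and C2. Reactant and product are isomers, so the step only rearranges bonds within one molecule. C2-O5 forms between the carbonyl oxygen and the dimethyl-bearing carbon. In the same step, C8-C2 drops to a single bond, C8-C4 rises to a double bond and C4-O5 drops to a single bond. At the saddle point, the reacting atoms form a ring of four atoms. The product contains a new four-membered ring with one oxygen, in which C2 now bears O5 beside its two methyl groups and the ring double bond joins C4 to C8. Both barriers are electronic energies in the gas phase, counted from the minimum at the reactant end of the path, on geometries from B3LYP-D3(BJ)/def2-SVP. At B3LYP-D3(BJ)/def2-SVP this step's barrier is 49.2 kcal/mol, at ωB97M-V/def2-TZVP 48.1 kcal/mol: a move by -1.1 kcal/mol. For that change the class's median is -2.1 kcal/mol over 123 steps computed alike; eight of ten lie between -4.3 kcal/mol and -0.6 kcal/mol; this step lies inside that span. A median move of -2.1 kcal/mol is less than the scatter around it: the allowance counts for more than the median; the barrier at ωB97M-V/def2-TZVP of a next step computed alike is estimated by its barrier at B3LYP-D3(BJ)/def2-SVP with the class's median added, give or take 2.2 kcal/mol: eight of ten or more of the counted steps lay inside. This step's own barriers, 49.2 kcal/mol at B3LYP-D3(BJ)/def2-SVP and 48.1 kcal/mol at ωB97M-V/def2-TZVP, differ by 1.1 kcal/mol; the class's median added gives a sum of 47.1 kcal/mol, 1.0 kcal/mol away: within the allowance. This step is itself among the 123 steps counted.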